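Which atoms react in this step, and what stands on each of them?

Let us read the reacting atoms off the drawing: `COC(=O)[c:7]1c(=O)o[cH:2][cH:1][cH:8]1.C/[CH:6]=[CH:4]/C(F)(F)F>>COC(=O)[C@:7]12C(=O)O[C@H:2]([CH:1]=[CH:8]1)[C@@H:6](C)[C@@H:4]2C(F)(F)F`. As drawn, from left to right, this step is a Diels-Alder reaction of a 2-pyrone with an alkene.

On the left stand two molecules. The six-membered ring of the pyrone holds one oxygen and five carbons. C7 carries a methyl ester group and is bonded to the ring's carbonyl carbon, which is bonded in turn to the ring oxygen. C2, at the other end of the diene, is bonded to that same ring oxygen and carries one hydrogen. Between these two ends lie C8 and C1, each with one hydrogen, and the diene is drawn with its double bonds at C7-C8 and C1-C2.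

The alkene is a chain of four carbons. C6 carries a methyl group and one hydrogen, C4 carries a trifluoromethyl group and one hydrogen, and these two groups stand trans across the double bond C4-C6.

On the right stands one molecule. Two bonds form, C7-C4 and C2-C6, and no pair of atoms bonded on the left is parted on the right. C4-C6 drops to a single bond, as do C7-C8 and C1-C2, and C8-C1 rises to a double bond. The product is bicyclic: C7 and C2 are its bridgeheads, linked by three bridges of two atoms each, namely C8 and C1, C4 and C6, and the carbonyl carbon with the ring oxygen. C7, C2, C4 and C6 are all drawn as stereocentres.

The energies are electronic, in the gas phase; by reaction energy is meant the difference between the separate, relaxed molecules of the two sides; only the level of the energy changes: the geometries are those of B3LYP-D3(BJ)/def2-SVP. From B3LYP-D3(BJ)/def2-SVP to ωB97M-V/def2-TZVP this step's reaction energy goes from -26.7 kcal/mol to -30.8 kcal/mol, a shift of -4.1 kcal/mol. In this class, with 317 steps counted, the median shift is -5.2 kcal/mol and eight of ten fall between -6.4 kcal/mol and -4.2 kcal/mol; this step, one of those counted, lies over that span. For a further step in this class, the reaction energy at ωB97M-V/def2-TZVP is estimated as the one at B3LYP-D3(BJ)/def2-SVP less 5.2 kcal/mol, with a margin of 1.2 kcal/mol, that span's farthest reach from its median; it is the shift's spread that the margin measures: how near either level comes to the true value is another matter. Applied to this step, the rule turns -26.7 kcal/mol into -31.9 kcal/mol (less 5.2 kcal/mol); the calculation at ωB97M-V/def2-TZVP has -30.8 kcal/mol, 1.1 kcal/mol away, inside the margin; since the margin is the span's longer side, a step beyond the end nearer the median can still lie inside it.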